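How high is the barrier for `C[CH:4]=[C:3]=O.C[C:6]1=[CH:9]C1>>C[C@H:4]1[C:3](=O)[C@H:9]2C[C@@:6]12C`, and how much does that figure depend on the calculation behind it?

Start with the bonds that have to be made and broken. Two bonds have to be made, C4-C6 and C3-C9. What gives way is a double bond in each partner: C4-C3 drops to a single bond, and C9-C6 drops to a single bond. As drawn, from left to right, this step is a [2+2] cycloaddition of a ketene with an alkene to a cyclobutanone.

Now look at each molecule. The ketene is `C[CH:4]=[C:3]=O`. Its C3 is the central carbon of the chain, with one double bond to oxygen and one to C4, and it carries nothing else. C4 bears one hydrogen and one methyl group. The alkene is `C[C:6]1=[CH:9]C1`, a three-membered ring of C6, C9 and a methylene carbon, with the double bond between C6 and C9 inside the ring. C6 bears a methyl group and C9 bears one hydrogen. The labels pair the atoms in a definite way: C4, the methyl-bearing end of the ketene, joins C6, the methyl-bearing ring carbon, and C3 joins C9, the ring carbon with the hydrogen.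

The product is `C[C@H:4]1[C:3](=O)[C@H:9]2C[C@:6]21C`. New in it is a four-membered ring of C3, C4, C6 and C9, which shares the C9-C6 bond with the three-membered ring. C3 is now a ketone carbon, C4 keeps its methyl group and hydrogen, C6 keeps its methyl group and C9 its hydrogen. As drawn, C4, C6 and C9 are stereocentres.

On geometries from B3LYP-D3(BJ)/def2-SVP throughout: electronic energies in the gas phase, with barriers from the separated molecules. Between B3LYP-D3(BJ)/def2-SVP and ωB97M-V/def2-TZVP this step's barrier moves by +5.4 kcal/mol: from 10.6 kcal/mol to 16.0 kcal/mol. Among the 87 steps of its class computed alike the median move is +5.5 kcal/mol; between +4.8 kcal/mol and +6.7 kcal/mol lie eight of ten: this step lies inside that span. The barrier at B3LYP-D3(BJ)/def2-SVP with the class's median added came within 1.2 kcal/mol of the barrier at ωB97M-V/def2-TZVP in eight of ten or more of these steps: allow for as much on a next step of the class. On this step itself 10.6 kcal/mol with the median added gives 16.1 kcal/mol, 0.1 kcal/mol from the 16.0 kcal/mol at ωB97M-V/def2-TZVP: within that allowance; taken as it is, the barrier at B3LYP-D3(BJ)/def2-SVP misses that at ωB97M-V/def2-TZVP by 5.4 kcal/mol; this step is one of the 87 steps counted.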